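Which groups sit on or next to the reacting atoms in `O[CH:2]=[O:5].C=[CH:7][O:6]C>>C=[CH:7][O:5][C@H:2](O)[O:6]C`?

Sorted by what happens to the bonds, this step stands with steps that start from two molecules, from a public data set, recomputed alike, in which likewise two carbon-oxygen bonds form, a carbon-oxygen bond breaks and a carbon-oxygen double bond becomes a single bond. Membership goes by the changing bonds and by which of them share an atom, not by what else the molecules bear; the largest member has 10 non-hydrogen atoms.

What does each molecule bring? One molecule is formic acid, `[O:5]=[CH:2]O`. Its carbon C2 bears a hydrogen and a hydroxyl group and is double-bonded to the carbonyl oxygen O5. The other is methyl vinyl ether, `C=[CH:7][O:6]C`. Its carbon C7 bears a hydrogen, is double-bonded to a methylene end and is singly bonded to the ether oxygen O6, which carries the methyl group.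

Which bonds change? The ether oxygen passes from one carbon to the other: O6-C2 forms and C7-O6 breaks. The carbonyl oxygen becomes the new partner of the vinyl carbon: C7-O5 forms, and C2-O5 drops to a single bond.

What shape do the reacting atoms take at the saddle point? There C2, O5, C7 and O6 form a ring of four atoms.

What is new in the product, `C=[CH:7][O:5][C@H:2](O)[O:6]C`? It has two new carbon-oxygen bonds. C2 now bears its hydrogen, its hydroxyl group, O5 and O6, and is drawn as a stereocentre, while C7 bears O5.

Geometries from B3LYP-D3(BJ)/def2-SVP; on them electronic energies in the gas phase, barriers from the separated molecules. At B3LYP/def2-SVP this step's barrier is 66.7 kcal/mol, at B3LYP-D3(BJ)/def2-SVP 62.6 kcal/mol: a move by -4.1 kcal/mol. Eight of ten of the 102 steps of its class computed alike show a move between -6.0 kcal/mol and -3.7 kcal/mol, with a median of -4.5 kcal/mol: this step lies inside that span. What carries over to a next step computed alike is the barrier at B3LYP/def2-SVP plus the class's median, with an allowance of 1.5 kcal/mol, as an estimate of the barrier at B3LYP-D3(BJ)/def2-SVP: the sum lay that near in eight of ten or more of the steps counted. If nothing is added, this step's barrier at B3LYP/def2-SVP is 4.1 kcal/mol off the one at B3LYP-D3(BJ)/def2-SVP; the class's median added gives a sum of 62.2 kcal/mol, 0.4 kcal/mol away: within the allowance. The 102 steps counted include this step.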